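How much of the new ring bond actually exists at the top of this step, and what does getting there cost? Writing it out for later: `COC/[N:2]=[C:8](\C)[N-:5][N+:3]#[C:6]C>>COC[n:2]1[c:6](C)[n:3][n:5][c:8]1C`. The step drawn here, read from left to right, is a ring closure of an N-imidoyl nitrile imine to a 4H-1,2,4-triazole.

Reading the left side atom by atom. N2 carries the methoxymethyl group and is drawn double to C8. C8 carries a methyl group and a single bond to N5, which has the formal negative charge. N5 is joined to N3, which has the formal positive charge, and N3 is drawn triple to C6, the carbon with the other methyl group. The product has a five-membered ring holding three nitrogens. One new bond gets us there, C6-N2, and nothing breaks. The chain between the two ends has to reorganise as well, though: where do C6-N3, C8-N2 and N5-C8 stand by the time the ends meet? And do the two closing atoms, C6 and N2, change their charges on the way?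

A note on conventions: charges are IAO charges and bond orders are Wiberg bond orders in the IAO basis, at B3LYP-D3(BJ)/def2-SVP. The two ends of the new bond start with 0.09 e on C6 at the reactant end of the path and -0.43 e on N2. Then come 0.15 e on C6 at the transition state and -0.41 e on N2.

Now the geometry of that point. The closing atoms stand apart with C6-N2 at 2.50 Å, and the finished ring has C6-N2 at 1.38 Å at the product end of the path. The optimised structure holds C6-N2 with a bond order of 0.17 at the transition state, and C6-N2 has made 10% of its change in bond order. The chain bonds stand at C6-N3 with a bond order of 2.29, C8-N2 with a bond order of 1.65 and N5-C8 with a bond order of 1.20. This is an early transition state.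

Now the height. What follows is electronic energy at ωB97M-V/def2-TZVP on geometries from B3LYP-D3(BJ)/def2-SVP in the gas phase wherever nothing else is named, with each barrier counted from the minimum at the reactant end of the path. The barrier in electronic energy above the minimum at the reactant end of the path in the gas phase, always with the saddle point and the minima on both sides as optimised at B3LYP-D3(BJ)/def2-SVP, comes to 4.6 kcal/mol at B3LYP-D3(BJ)/def2-SVP, 4.9 kcal/mol at B3LYP/6-31G(d), 3.8 kcal/mol at B3LYP-D3(BJ)/6-31G(d), 4.7 kcal/mol at ωB97X-D/def2-SVP and 3.5 kcal/mol at ωB97M-V/def2-TZVP. And with a continuum medium around the molecule? Going from the gas phase to the SMD (solvation model based on density) continuum model of acetonitrile at B3LYP-D3(BJ)/def2-SVP, in electronic energy, raises the barrier, counted from the reactant at its lowest located minimum, by 1.6 kcal/mol. As for where the step ends, the calculation arrives at a reaction energy in electronic energy between the minima at the two ends of the path at ωB97M-V/def2-TZVP//B3LYP-D3(BJ)/def2-SVP in the gas phase that comes to -63.4 kcal/mol.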